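`C1CC1[C:2]#[N+:4][O-:5].CO[C:7]#[CH:3]>>CO[c:7]1[o:5][n:4][c:2](C2CC2)[cH:3]1`

`C1CC1[C:2]#[N+:4][O-:5].C[C:7]#[CH:3]>>C[c:7]1[o:5][n:4][c:2](C2CC2)[cH:3]1`

The two reactions drawn here belong to one class: read from left to right, each is a 1,3-dipolar cycloaddition of a nitrile oxide to an alkyne.

The single change between the two structures is the group on C7: a methoxy group in the methoxy member, drawn at the top, and a methyl group in the methyl member, drawn beneath it. The nitrile oxide is the same molecule in both: a cyclopropane ring bonded to C2, C2 triply bonded to N4, which carries a formal positive charge, and N4 bonded to O5, which carries a formal negative charge. The triple bond of the alkyne is C3-C7, with a hydrogen on the terminal carbon C3. In both reactions two bonds form, C2-C3 and O5-C7. C7 is an atom that gains a bond, and the changed group sits directly on it, attached through oxygen in the methoxy member and through carbon in the methyl member. C2-N4 and C3-C7 are triple in the reactants and stand as ring bonds in the products, and no atom leaves either molecule. Each product is an uncharged isoxazole, a five-membered ring running O5, N4, C2, C3, C7, with the cyclopropyl group on C2, a hydrogen on C3 and the methoxy or methyl group on C7.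

The numbers compared are electronic energies at B3LYP-D3(BJ)/def2-SVP; either member's barrier starts from the separated molecules; one set of geometries, from the gas phase, serves both media; two barriers that lie 1.0 kcal/mol or less apart count as too close to call. In the gas phase the barrier is 7.8 kcal/mol for the methoxy member and 10.1 kcal/mol for the methyl member: the methoxy member has the lower barrier, by 2.3 kcal/mol. The methoxy member comes to a barrier of 9.2 kcal/mol in a conductor-like polarizable continuum model of toluene, the methyl member to one of 11.3 kcal/mol; between the two lies a gap of 2.1 kcal/mol, the methoxy member being the lower. From the gas phase to the conductor-like model of toluene the methoxy member's barrier moves by +1.4 kcal/mol and the methyl member's by +1.2 kcal/mol; the gap, the methyl member's barrier less the methoxy member's, goes from +2.3 kcal/mol to +2.1 kcal/mol: a move of 0.2 kcal/mol. Among 182 counted pairs that 139 reactions of the class form, a gap moves by 0.2 kcal/mol in the median where a barrier moves by 1.1 kcal/mol (sizes alone), and by 0.5 kcal/mol or less in eight pairs of ten; 99 of the pairs have a gap that is called in the gas phase: in the conductor-like model of toluene the order is kept in 92 of these, turned round in none and too close to call in 7; the count takes in this pair too. When a further pair of the class is taken up, the estimate of the gap in the conductor-like model of toluene is the gap in the gas phase, to within 0.5 kcal/mol in eight cases of ten; a barrier by itself moves by 1.1 kcal/mol in the median, at least twice as far as a gap (0.2 kcal/mol); what is counted is what the change of medium does to a pair's gap, not the error of the continuum model. With 0.2 kcal/mol, the move of this pair's gap lies within the allowance of 0.5 kcal/mol; the methoxy member has the lower barrier in the gas phase and in the conductor-like model of toluene alike: the order holds.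

How often such an estimate holds was counted on some computed cases of the class; for further cases it may hold less often.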